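Look with me at the groups on the reacting atoms in `ClC(Cl)(Cl)[C:1]([O:9][C@H:7](C1CCC1)[CH:3]=[CH2:5])=[NH:4]>>ClC(Cl)(Cl)[C:1](=[O:9])[NH:4][CH2:5]/[CH:3]=[CH:7]/C1CCC1`. What sits on C1? A trichloromethyl group, with O9 joined by a single bond and N4 by a double bond; N4 carries one hydrogen. What stands on the other side of O9? C7, a stereocentre bearing one hydrogen and a cyclobutyl group, a ring of four carbons, and joined to C3, which is doubly bonded to the methylene end C5.

As drawn, from left to right, this step is a [3,3]-sigmatropic rearrangement of an allylic imidate to an amide (the Overman type).

What is each molecule, then? On the left you have the imidate, in which O9 links C1 to the allylic chain of C7, C3 and C5. On the right you have the amide, in which N4 links C1 to that chain through C5. Which bond is new? N4-C5 forms. Which is gone? O9-C7 breaks. At the other end of the ring of reacting atoms, C1-O9 rises to a double bond and N4-C1 drops to a single bond. Along the chain, C7-C3 rises to a double bond and C3-C5 drops to a single bond. What has become of C7? It is an alkene carbon with one hydrogen and the cyclobutyl group, no longer a stereocentre, and the new double bond is drawn trans.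

A reaction energy is the difference between the reactant and the product, each at its lowest located minimum; the geometries come from B3LYP-D3(BJ)/def2-SVP and stay the same at both levels; the energies are electronic, in the gas phase. The reaction energy of this step is -18.8 kcal/mol at B3LYP-D3(BJ)/def2-SVP, -15.8 kcal/mol at ωB97M-V/def2-TZVP: a shift of +3.0 kcal/mol. For this class (279 counted steps), the shift has its median at +2.6 kcal/mol; +0.6 kcal/mol to +4.7 kcal/mol holds eight of ten; this step, one of those counted, lies inside that span. For a further step of this class, the reaction energy at ωB97M-V/def2-TZVP is estimated as the one at B3LYP-D3(BJ)/def2-SVP plus 2.6 kcal/mol; 2.1 kcal/mol is the margin (how far that span reaches from its median); that margin is on the change of level alone. Worked on this step, -18.8 kcal/mol plus 2.6 kcal/mol makes -16.2 kcal/mol; the calculation at ωB97M-V/def2-TZVP has -15.8 kcal/mol; the two values lie 0.4 kcal/mol apart, inside the margin.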